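`CO[C:1]1=[C:7](OC)[C@@H:8](C2CC2)[C:2]1=O`

A: The two structures differ in one group: on C8, one member carries a cyclopropyl group, as in `CO[C:1]1=[C:7](OC)[C@@H:8](C2CC2)[C:2]1=O`, and the other a 3-furyl group, as in `CO[C:1]1=[C:7](OC)[C@H:8](c2ccoc2)[C:2]1=O`. Both also carry a methoxy group on C1, another on C7, and the carbonyl oxygen on C2.

B: Where does C8 stand relative to the reacting atoms?

A: It is one of them. The ring that opens has four atoms. C2-C8 breaks, and C8 is the atom that bears the varied group. C7-C8 rises to a double bond, C2-C1 rises to a double bond, and C1-C7 drops to a single bond.

B: What is open, then? How high is the barrier for each group? How far has C2-C8 come at each transition state? Where does each step end?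

A: Energies come in here: unless something else is named, an energy here is an electronic energy at ωB97M-V/def2-TZVP on geometries from B3LYP-D3(BJ)/def2-SVP in the gas phase, and a barrier is counted from the minimum at the reactant end of the path. Take the barrier: from the cyclopropyl member to the 3-furyl member the barrier in electronic energy above the minimum at the reactant end of the path at ωB97M-V/def2-TZVP//B3LYP-D3(BJ)/def2-SVP in the gas phase goes down by 2.5 kcal/mol, from 33.3 kcal/mol to 30.8 kcal/mol.

B: That is the energy. What of the transition states themselves? The drawn structures alone leave that open.

A: We need a measure for that: bond orders are Wiberg bond orders in the IAO basis, at B3LYP-D3(BJ)/def2-SVP.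

B: The bond to take up is C2-C8, the one at the atom with the group. How far has it come in each member?

A: The share of its change in bond order that C2-C8 has made at the transition state of the cyclopropyl member, 66%, and that at the transition state of the 3-furyl member, 67%, are about the same.

B: And the place of each transition state along the path?

A: The transition state is late in both members.

B: Now the far end of the step. Both products hold the new double bonds at C7-C8 and C2-C1, with the varied group still on C8. What does the step come to in energy?

A: The reaction energy in electronic energy between the minima at the two ends of the path at ωB97M-V/def2-TZVP//B3LYP-D3(BJ)/def2-SVP in the gas phase for the cyclopropyl member, 19.5 kcal/mol, and that for the 3-furyl member, 18.5 kcal/mol, are about the same.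

B: A last look at the barriers: what do they come to at the method that produced the geometries?

A: The cyclopropyl member has a 29.4 kcal/mol barrier in electronic energy above the minimum at the reactant end of the path at B3LYP-D3(BJ)/def2-SVP in the gas phase for the cyclopropyl member. The 3-furyl member comes to a 25.9 kcal/mol barrier in electronic energy above the minimum at the reactant end of the path at B3LYP-D3(BJ)/def2-SVP in the gas phase for the 3-furyl member.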